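`O=[C:7]1[CH2:4][CH:2]=[CH:3][C@@H:8](c2ccncc2)[O:1]1`

One group separates these two six-membered ring esters: C8 carries a 4-pyridyl group in `O=C1CC=C[C@@H](c2ccncc2)O1` and a cyclopentyl group in `O=C1CC=C[C@H](C2CCCC2)O1`. Everything else in the two molecules is identical. On heating a chemist thinks of this ring as a way to split out carbon dioxide and leave a diene, and the reaction is drawn that way: `O=[C:7]1[CH2:4][CH:2]=[CH:3][C@@H:8](c2ccncc2)[O:1]1>>O=[C:7]=[O:1].c1cc(/[CH:8]=[CH:3]\[CH:2]=[CH2:4])ccn1`.

Two bonds break, C4-C7 and C8-O1. O1-C7 rises to a double bond and becomes part of the carbon dioxide. In the carbon chain left behind, C4-C2 and C3-C8 rise to double bonds, and C2-C3 drops to a single bond. The varied group sits directly on C8, an atom that gives up its bond to O1. Neither C4 nor C7 is bonded to C8.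

That leaves some plain questions. What does swapping the group do to the barrier? Does C8-O1 respond at the transition state, and does C4-C7? Where does each step end?

Start with the barrier. Energies are given in electronic energy at ωB97M-V/def2-TZVP//B3LYP-D3(BJ)/def2-SVP in the gas phase, unless something else is named, and a barrier is counted from the reactant at its lowest located minimum. In the calculation, going from the cyclopentyl member to the 4-pyridyl member lowers the barrier in electronic energy above the reactant at its lowest located minimum at ωB97M-V/def2-TZVP//B3LYP-D3(BJ)/def2-SVP in the gas phase by 3.0 kcal/mol, from 49.7 kcal/mol to 46.7 kcal/mol.

Now for the two transition states. Charges are IAO charges and bond orders are Wiberg bond orders in the IAO basis, at B3LYP-D3(BJ)/def2-SVP. The bond at the changed atom is the one to check straight away, and there C8-O1 at the transition state of the 4-pyridyl member, 2.22 Å, is shorter than that bond at the transition state of the cyclopentyl member, 2.26 Å. The atom carrying the group is worth a look as well: the charge on C8 at the transition state of the cyclopentyl member, 0.07 e, is more positive than that at the transition state of the 4-pyridyl member, 0.04 e. Moving away from the group to the rest of the reacting atoms, the two members are about the same in the C4-C7 distance, the charge on C4, the charge on O1 and the charge on C7, all at the transition state.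

Which of the two breaking bonds has come further in each member? C8-O1 is further along than C4-C7 at the transition state of the 4-pyridyl member, and at the transition state of the cyclopentyl member, C8-O1 is further along than C4-C7. Along the path, the transition state is central in both members.

Where does the step end, with carbon dioxide and the diene as separate molecules? The reaction energy in electronic energy between the separate, relaxed molecules of the two sides at ωB97M-V/def2-TZVP//B3LYP-D3(BJ)/def2-SVP in the gas phase for the 4-pyridyl member, 0.5 kcal/mol, is lower than that for the cyclopentyl member, 4.9 kcal/mol.

One more look at the two barriers: the barrier in electronic energy above the reactant at its lowest located minimum at B3LYP-D3(BJ)/def2-SVP in the gas phase for the 4-pyridyl member, 38.9 kcal/mol, is lower than that for the cyclopentyl member, 43.4 kcal/mol.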